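The reaction is `CN(C)c1ccc(/C=N/Nc2nc(SC[C:7]#[CH:3])nc3c2nnn3Cc2ccccc2)cc1.Fc1ccc(C[N:2]=[N+:6]=[N-:1])cc1>>CN(C)c1ccc(/C=N/Nc2nc(SC[c:7]3[cH:3][n:2](Cc4ccc(F)cc4)[n:6][n:1]3)nc3c2nnn3Cc2ccccc2)cc1`. Read off the drawing, C3 is the terminal alkyne carbon and bears one hydrogen, while C7 bears a methylene group whose other bond goes to a sulfur atom on a fused bicyclic heterocycle. On the azide, N2 carries the methylene group of the fluorobenzyl unit, N6 is the central nitrogen with a formal positive charge, and N1 is the terminal nitrogen with a formal negative charge. Elsewhere on the substrate, the fused rings carry a benzyl group on a ring nitrogen and a side chain that ends in a benzene ring with a dimethylamino group; no bond in these groups changes in the drawing.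

As drawn, the step is a cycloaddition of an azide to a terminal alkyne that gives the 1,4-triazole. The new bonds are C3-N2 and C7-N1. In the product, C3 is bonded to C7 and N2 and retains its hydrogen, C7 retains the methylene group, and the atoms C3, C7, N1, N6 and N2 make up a five-membered ring. C3-C7, N2-N6 and N6-N1 are all drawn as multiple bonds in the reactants.

Several questions are open. How far apart are the atoms of each new bond at the transition state? Has one of these bonds come further than the other? What has become of the multiple bonds there? Which partner gives up charge? What is the barrier, and where does the step finish? The neural network potential OrbMol v2 produced geometries and energies. The potential approximates ωB97M-V with def2-TZVPD. A small network trained on related steps at the potential's target DFT level corrected both geometries and energies.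

The optimised saddle point has 2.14 Å for C3-N2 and 2.14 Å for C7-N1 at the transition state. Against these stand C3-N2 measuring 1.35 Å at the end of the path and C7-N1 measuring 1.36 Å in the path's last minimum. Charges and Wiberg bond orders were taken from GFN2-xTB. The forming bonds show a bond order of 0.25 for C3-N2 at the transition state and a bond order of 0.27 for C7-N1. The multiple bonds carry a bond order of 2.56 for C3-C7, a bond order of 1.49 for N2-N6 and a bond order of 2.04 for N6-N1.

The question of charge has a direct answer: the substrate has given up electron density at the saddle point, and the fluorobenzyl azide has taken up electron density at the transition state.

The energies come next. Barriers count from the two partners' complex, as gas-phase electronic energy. The calculation assigns this step a 23.9 kcal/mol barrier. The step closes with a reaction energy of -72.5 kcal/mol between the minima at either end. One conformer and arrangement of the partners was followed, and a lower one is not ruled out.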